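Which bonds have to be made and broken in `COC[C:2](=[CH2:1])[N-:6][N+:4]#[C:9]c1ccccc1>>COC[C:2]1=[N:6][N:4]=[C:9](c2ccccc2)[CH2:1]1`?

One new bond has to be made, C9-C1, and no pair of bonded atoms comes apart anywhere in the drawing. The step drawn here, read from left to right, is a 1,5-electrocyclisation of an N-vinyl nitrile imine. On the left stands an open chain with two formal charges, a negative one on N6 and a positive one on N4. Its backbone runs from the methylene end C1 through C2 and N6 to N4 and C9. C1 and C2 share a double bond, N6 is joined to both C2 and N4 by single bonds, and N4 and C9 share a triple bond. C2 also carries a methoxymethyl group, and C9 carries a phenyl group. On the right stands a five-membered ring with no formal charges, closed by C9-C1. C1 is now a methylene carbon between C2 and C9, the only ring atom with hydrogens. C2-C1 drops to a single bond. N6-C2 rises to a double bond. C9-N4 is drawn as a double bond in the ring.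

The geometries come from B3LYP-D3(BJ)/def2-SVP and stay the same at both levels; electronic energies in the gas phase are used throughout; reaction energies are differences between the reactant and the product, each at its lowest located minimum. From B3LYP/def2-SVP to B3LYP-D3(BJ)/def2-SVP this step's reaction energy goes from -37.8 kcal/mol to -38.2 kcal/mol: the reaction energy shifts by -0.4 kcal/mol. For this class (133 counted steps), the shift has its median at -1.5 kcal/mol; -2.1 kcal/mol to -0.7 kcal/mol holds eight of ten; this step, one of those counted, lies over that span. On a further step of the class, its reaction energy at B3LYP/def2-SVP less 1.5 kcal/mol stands for the one at B3LYP-D3(BJ)/def2-SVP, usually to within 0.8 kcal/mol, that span's farthest reach from its median; it is the shift's spread that the margin measures: how near either level comes to the true value is another matter. Worked on this step, -37.8 kcal/mol less 1.5 kcal/mol makes -39.3 kcal/mol, against -38.2 kcal/mol at B3LYP-D3(BJ)/def2-SVP, 1.1 kcal/mol away, outside the margin.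

How often such an estimate holds was counted on some computed cases of the class; for further cases it may hold less often.

This step's reaction energy is better taken from ωB97M-V/def2-TZVP, which on the same geometries gives -51.0 kcal/mol.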